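What sits around the reacting atoms? The reactant `[O:5]=[C:8]1[CH2:9][C:7](c2ccc(F)cc2)=[C:1](C(F)(F)F)[CH2:2]1` is a ketone with a five-membered ring. The carbonyl carbon C8 carries O5 and has two methylene neighbours, C2 and C9. C2 is joined to C1, which bears the trifluoromethyl group. C9 is joined to C7, which bears the fluorophenyl group, and C7 and C1 share the ring double bond.

The step as drawn is `Fc1ccc([C:7]2=[C:1](C(F)(F)F)[CH2:2][C:8](=[O:5])[CH2:9]2)cc1>>[O+:5]#[C-:8].Fc1ccc([C:7](=[CH2:9])[C:1](C(F)(F)F)=[CH2:2])cc1`.

The step drawn here, read from left to right, is a cheletropic loss of carbon monoxide from a cyclic ketone to a diene.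

What has to change? C2-C8 and C9-C8 break, and C8 leaves with O5 as `[C-]#[O+]`. C8-O5 rises to a triple bond, C9-C7 and C1-C2 each rise to a double bond, and C7-C1 drops to a single bond, which leaves the open chain `C=C(C(=C)C(F)(F)F)c1ccc(F)cc1`.

How high should that climb be? The forecaster reasoned that two carbon-carbon single bonds would have to stretch a long way before the new multiple bonds had formed. It expected the aryl group to gain little on opening. The trifluoromethyl group should neither stabilise nor strongly destabilise the developing diene. The forecaster expected a small push from eased eclipsing of these two groups as the diene twisted open.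

And what should the step cost overall? The forecaster argued that turning a ketone carbonyl into carbon monoxide would be uphill in electronic energy. It expected the same eased eclipsing to temper that cost slightly.

Before any height can be quoted, the convention has to be fixed: what follows is electronic energy at ωB97M-V/def2-TZVP on geometries from B3LYP-D3(BJ)/def2-SVP in the gas phase wherever nothing else is named, with each barrier counted from the reactant at its lowest located minimum.

For the climb to the saddle point, the calculation finds a barrier in electronic energy above the reactant at its lowest located minimum at ωB97M-V/def2-TZVP//B3LYP-D3(BJ)/def2-SVP in the gas phase that comes to 56.6 kcal/mol. The blind forecast of 48.0 kcal/mol for the barrier in electronic energy above the reactant at its lowest located minimum at ωB97M-V/def2-TZVP//B3LYP-D3(BJ)/def2-SVP in the gas phase was 8.6 kcal/mol too low.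

Does the choice of zero alter that height? The other starting point on offer yields a barrier in electronic energy above the minimum at the reactant end of the path at ωB97M-V/def2-TZVP//B3LYP-D3(BJ)/def2-SVP in the gas phase that comes to 56.6 kcal/mol.

And does the height depend on the method? With the saddle point and the minima on both sides kept as optimised at B3LYP-D3(BJ)/def2-SVP, the barrier in electronic energy above the reactant at its lowest located minimum in the gas phase comes to 55.6 kcal/mol at B3LYP-D3(BJ)/def2-SVP, 55.7 kcal/mol at B3LYP/6-31G(d), 52.0 kcal/mol at B3LYP-D3(BJ)/def2-TZVP, 59.8 kcal/mol at ωB97X-D/6-311+G(d,p) and 56.6 kcal/mol at ωB97M-V/def2-TZVP.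

How far does each method move the height from the one that supplied the geometries? In electronic energy in the gas phase, the change from B3LYP-D3(BJ)/def2-SVP to B3LYP/6-31G(d)//B3LYP-D3(BJ)/def2-SVP moves the barrier, counted from the reactant at its lowest located minimum, by 0.2 kcal/mol, which counts as about the same. Next, in electronic energy in the gas phase, the change from B3LYP-D3(BJ)/def2-SVP to B3LYP-D3(BJ)/def2-TZVP//B3LYP-D3(BJ)/def2-SVP lowers the barrier, counted from the reactant at its lowest located minimum, by 3.6 kcal/mol. Finally, in electronic energy in the gas phase, the change from B3LYP-D3(BJ)/def2-SVP to ωB97X-D/6-311+G(d,p)//B3LYP-D3(BJ)/def2-SVP raises the barrier, counted from the reactant at its lowest located minimum, by 4.2 kcal/mol.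

Where does the step lead? The geometry's own method shows a reaction energy in electronic energy between the minima at the two ends of the path at B3LYP-D3(BJ)/def2-SVP in the gas phase that comes to 29.6 kcal/mol. The reference method shows a reaction energy in electronic energy between the minima at the two ends of the path at ωB97M-V/def2-TZVP//B3LYP-D3(BJ)/def2-SVP in the gas phase that comes to 24.6 kcal/mol. The parted products have a reaction energy in electronic energy between the separate, relaxed molecules of the two sides at ωB97M-V/def2-TZVP//B3LYP-D3(BJ)/def2-SVP in the gas phase that comes to 25.8 kcal/mol. The blind forecast of 17.0 kcal/mol for the reaction energy in electronic energy between the separate, relaxed molecules of the two sides at ωB97M-V/def2-TZVP//B3LYP-D3(BJ)/def2-SVP in the gas phase was 8.8 kcal/mol too low.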